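Four paths leave from the same two molecules, `C=C/[CH:4]=[N+:5](\C)[CH2-:1]` and `C/[CH:6]=[CH:7]/CO`. What has to be known at the outset is which atoms can meet. In the molecule with the nitrogen, C1 is the methylene end on N5, and C4 carries the vinyl group and is double-bonded to N5. In the other molecule, C6 carries a methyl group, C7 carries a hydroxymethyl group, and the two share a double bond. C1 and C4 each reach for one alkene carbon, and two pairings exist. On path 4 and path 3, C4-C7 forms and C1-C6 forms. On path 2 and path 1, C4-C6 forms and C1-C7 forms. On all four, C4-N5 drops to a single bond and C6-C7 drops to a single bond.

Each pairing closes a five-membered ring, and within a pairing the two paths go by different names, with the methyl group as reference: path 4 and path 2 are exo, path 3 and path 1 are endo. Path 4 ends in `C=C[C@@H]1[C@H](CO)[C@@H](C)CN1C`, path 3 in `C=C[C@@H]1[C@@H](CO)[C@H](C)CN1C`, path 2 in `C=C[C@H]1[C@H](C)[C@@H](CO)CN1C` and path 1 in `C=C[C@@H]1[C@H](C)[C@@H](CO)CN1C`. Does the pairing make a difference to the barrier? Does the name?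

How far along do the four saddle points stand? Bond orders are Wiberg bond orders in the IAO basis and charges are IAO charges, at B3LYP-D3(BJ)/def2-SVP. In the calculation, the transition state is early in all four paths.

What are the distances themselves? The exo saddle point of path 4 has C4-C7 at 2.51 Å and C1-C6 at 2.31 Å at the transition state of path 4. Its endo partner shows C4-C7 at 2.51 Å and C1-C6 at 2.34 Å at the transition state of path 3. In the other pairing, the exo saddle point has C4-C6 at 2.51 Å and C1-C7 at 2.34 Å at the transition state of path 2. Its endo partner shows C4-C6 at 2.54 Å and C1-C7 at 2.32 Å at the transition state of path 1.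

Do these four geometries come with different barriers? An energy now has to be defined: unless something else is named, an energy here is an electronic energy at ωB97M-V/def2-TZVP on geometries from B3LYP-D3(BJ)/def2-SVP in the gas phase and a barrier is counted from the separated molecules. For the four paths, in rising order of the barrier in electronic energy above the separated molecules at ωB97M-V/def2-TZVP//B3LYP-D3(BJ)/def2-SVP in the gas phase: path 2, 0.4 kcal/mol, and path 3, 0.5 kcal/mol, and path 4, 0.5 kcal/mol, and path 1, 0.6 kcal/mol, about the same. The calculation spans a range of 0.2 kcal/mol between the lowest and the highest value of the barrier in electronic energy above the separated molecules at ωB97M-V/def2-TZVP//B3LYP-D3(BJ)/def2-SVP in the gas phase in the series. Can two of them be separated? Computed side by side, the barrier in electronic energy above the separated molecules at ωB97M-V/def2-TZVP//B3LYP-D3(BJ)/def2-SVP in the gas phase of path 2 and that of path 4 lie 0.1 kcal/mol apart, which counts as about the same. On that pair, path 2 and path 4 lie too close to name a winner.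

What can still be asked of the saddle points? Which of the two new distances is the shorter one on each path? In the pairing that links C1 to C6, C1-C6 at the transition state of path 4, 2.31 Å, is shorter than C4-C7, 2.51 Å, and C1-C6 at the transition state of path 3, 2.34 Å, is shorter than C4-C7, 2.51 Å. In the pairing that links C1 to C7, C4-C6 at the transition state of path 2, 2.51 Å, is longer than C1-C7, 2.34 Å, and C1-C7 at the transition state of path 1, 2.32 Å, is shorter than C4-C6, 2.54 Å.

And what charge does the methylene end carry there? Path 4 shows a charge of -0.25 e on C1 at the transition state of path 4, and path 3 shows a charge of -0.26 e on C1 at the transition state of path 3. Path 2 shows a charge of -0.25 e on C1 at the transition state of path 2, and path 1 shows a charge of -0.26 e on C1 at the transition state of path 1.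

One question remains: what separates the four products in energy? In rising order of the reaction energy in electronic energy between the separate, relaxed molecules of the two sides at ωB97M-V/def2-TZVP//B3LYP-D3(BJ)/def2-SVP in the gas phase: path 2, -73.5 kcal/mol; path 3, -70.6 kcal/mol; path 4, -68.8 kcal/mol, and path 1, -68.7 kcal/mol, about the same.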